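`N[C:9](N)=[N:5]O.C[C:6](N)=[O:2]`

Start with the ring of four reacting atoms, C6, N5, C9 and O2, at the saddle point of this step: `N[C:9](N)=[N:5]O.C[C:6](N)=[O:2]>>C[C@:6]1(N)[O:2][C:9](N)(N)[N:5]1O`. In this step, as in every member of its class, a carbon-nitrogen bond forms, a carbon-oxygen bond forms, a carbon-nitrogen double bond becomes a single bond and a carbon-oxygen double bond becomes a single bond; the members are steps that start from two molecules, all from a public data set and recomputed here. Membership goes by the changing bonds and by which of them share an atom, not by what else the molecules bear; the largest member has 9 non-hydrogen atoms.

What does each molecule bring to that ring? One molecule is a hydroxyguanidine. Its central carbon, C9, carries two amino groups and a double bond to N5, and N5 carries a hydroxyl group. The other molecule is acetamide. Its carbonyl carbon, C6, carries a methyl group, an amino group and a double bond to O2, and O2 carries nothing else.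

Which atoms pair up? N5 of the hydroxyguanidine meets C6 of the acetamide, and C6-N5 forms. O2 of the acetamide meets C9, and O2-C9 forms. And the two double bonds? C6-O2 drops to a single bond, and C9-N5 drops to a single bond.

What is new in the product? It has a closed ring, with a single bond along each of its sides. C6 now carries four different groups, the methyl group, the amino group, O2 and N5, and it is a stereocentre. C9 now carries its two amino groups, O2 and N5. O2 is bonded to two carbons, and N5 carries its hydroxyl group and two carbons.

The two barriers are taken from the separated molecules; one level serves throughout, B3LYP-D3(BJ)/def2-SVP, for geometries and harmonic frequencies too; free energies are for ideal gases at 1 atm each, 298.15 K; in this class two molecules meet at the saddle point. To reach a free energy of activation the electronic barrier is corrected for zero-point energy, for thermal enthalpy and, through minus the temperature times its change, for entropy. In electronic energy the barrier is 38.6 kcal/mol, in free energy 53.5 kcal/mol: this step's correction comes to +14.9 kcal/mol. The entropy term alone comes to +15.0 kcal/mol: at the saddle point two molecules move as one unit, and free motion has turned into vibration. The class is counted over 46 steps: their median correction is +14.1 kcal/mol, and four in five of them fall between +12.8 kcal/mol and +15.1 kcal/mol; the step told here lies inside that range. To estimate a further step of this class, add 14.1 kcal/mol to its electronic barrier and expect to be within 1.3 kcal/mol, as for at least four in five counted steps. This step's own sum, 52.7 kcal/mol, misses the computed 53.5 kcal/mol by 0.8 kcal/mol: inside the margin.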